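Start with what is drawn in `[CH2:5]=[CH:6][O:8][CH2:4][C:9](=[CH2:1])CC(C)C`. C9 carries three carbon groups: an isobutyl side chain, the methylene end C1, joined to it by a double bond, and the methylene C4. C4 is bonded to the ether oxygen O8, and O8 carries a vinyl group, C6 joined by a double bond to the methylene end C5. The two end carbons C1 and C5 bear only hydrogens. The one branch on the reacting atoms stands on C9, in the middle of the allyl part.

What has to change? Reading across to `[CH2:4]=[C:9]([CH2:1][CH2:5][CH:6]=[O:8])CC(C)C`, C5-C1 forms and O8-C4 breaks. C6-O8 rises to a double bond and C4-C9 rises to a double bond, while C5-C6 drops to a single bond and C9-C1 drops to a single bond. The whole change is `CC(C)C[C:9]([CH2:4][O:8][CH:6]=[CH2:5])=[CH2:1]>>CC(C)C[C:9](=[CH2:4])[CH2:1][CH2:5][CH:6]=[O:8]`.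

Is there a fork at all, when the bonds are the same? There is one, by shape. The atoms C1, C9, C4, O8, C6 and C5 form a ring of six atoms at the transition state, and the calculation follows two paths through it: one with that ring as a boat, one with it as a chair. Both start from the same structure and end in the same product.

Which shape should have the lower barrier? The forecaster reasoned that the chair should keep the two partial pi systems staggered and, mistakenly, the end carbons apart; those bond to each other, and it is the middle carbons C6 and C9 that a chair keeps apart. It argued that the boat would suffer eclipsing and that the developing bonds would lose some overlap. The forecaster judged that the isobutyl group on C9 would point outward in either shape. It expected that hydrogens alone on C1 and C5 would leave nothing forced axial in the chair. The forecaster reasoned that the boat barrier should sit above the chair barrier, and it expected that the gap would be of the usual size for the unsubstituted parent.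

Unless something else is named, an energy here is an electronic energy at ωB97M-V/def2-TZVP on geometries from B3LYP-D3(BJ)/def2-SVP in the gas phase, and a barrier is counted from the reactant at its lowest located minimum. Concerning the two barriers, the blind forecast that the chair path would have the lower barrier holds: the barrier in electronic energy above the reactant at its lowest located minimum at ωB97M-V/def2-TZVP//B3LYP-D3(BJ)/def2-SVP in the gas phase on the chair path, 33.5 kcal/mol, is lower than that on the boat path, 37.2 kcal/mol. The blind forecast of 5.0 kcal/mol for the gap by which the chair path would lie below the other, both barriers taken in electronic energy above the reactant at its lowest located minimum at ωB97M-V/def2-TZVP//B3LYP-D3(BJ)/def2-SVP in the gas phase, came out 1.3 kcal/mol too large, which counts as a hit.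

How far has each path come at its saddle point? Bond orders are Wiberg bond orders in the IAO basis and charges are IAO charges, at B3LYP-D3(BJ)/def2-SVP. The boat saddle point shows 2.40 Å for C5-C1 and 1.94 Å for O8-C4 at the boat transition state, and at the boat transition state, C5-C1 is less advanced than O8-C4. The chair saddle point shows 2.34 Å for C5-C1 and 1.92 Å for O8-C4 at the chair transition state, and at the chair transition state, O8-C4 is further along than C5-C1. The transition state is central in both paths.

What separates the two shapes in energy? The barrier in electronic energy above the reactant at its lowest located minimum at ωB97M-V/def2-TZVP//B3LYP-D3(BJ)/def2-SVP in the gas phase of the boat path lies 3.7 kcal/mol above that of the chair path. The chair path is favoured over the boat path, of the paths computed.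

Where do the two saddle points differ in structure? The forming bond is one place to look. C5-C1 at the chair transition state, 2.34 Å, is shorter than that bond at the boat transition state, 2.40 Å. The end carbon C5 is another: the boat has -0.34 e on C5 at the boat transition state, and the chair has -0.32 e on C5 at the chair transition state. Among the other quantities at hand, the two paths are about the same in the O8-C4 distance, the charge on O8, the charge on C4 and the charge on C1, all at the transition state.

And the overall change? The reaction energy in electronic energy between the separate, relaxed molecules of the two sides at ωB97M-V/def2-TZVP//B3LYP-D3(BJ)/def2-SVP in the gas phase on the chair path, -17.6 kcal/mol, and that on the boat path, -17.6 kcal/mol, are about the same.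

Last, the method that supplied the geometries has its own pair of barriers, and the barrier in electronic energy above the reactant at its lowest located minimum at B3LYP-D3(BJ)/def2-SVP in the gas phase on the boat path, 31.9 kcal/mol, is higher than that on the chair path, 28.6 kcal/mol.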